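`FC(F)(F)O[C@H:1]1[CH2:7][C:2](c2ccccc2)=[N:3]1>>FC(F)(F)O/[CH:1]=[N:3]/[C:2](c1ccccc1)=[CH2:7]`

`c1ccc([C:2]2=[N:3][C@@H:1](c3ccco3)[CH2:7]2)cc1>>c1ccc([C:2](/[N:3]=[CH:1]/c2ccco2)=[CH2:7])cc1`

Each of the two reactions drawn here, read from left to right, is a four-electron ring opening of a 1-azetine.

What stays the same in both reactions is the ring and the way it opens. Each reactant is a four-membered ring of one nitrogen and three carbon atoms, with one carbon-nitrogen double bond in it. In the trifluoromethoxy member and the 2-furyl member alike, the ring runs C1, C7, C2, N3 and back to C1. C2 carries a phenyl group and is double-bonded to N3. C7 is a methylene carbon between C2 and C1. C1 is a saturated carbon with one hydrogen and the varied group, joined to N3 by a single bond. One bond breaks in each reaction: C7-C1 breaks. The other ring bonds change their drawn order: C7-C2 rises to a double bond, N3-C1 rises to a double bond, and C2-N3 drops to a single bond. The one group that is changed stands on C1: in the trifluoromethoxy member it is the trifluoromethoxy group, attached through its oxygen, and in the 2-furyl member it is the 2-furyl ring, attached through the ring carbon next to the ring oxygen. C1 is one end of the breaking bond, so the group sits on an atom that loses a bond. Each product is an open chain, with C1 double-bonded to N3, N3 singly bonded to C2, and C2 double-bonded to the terminal methylene carbon C7.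

The energies at both levels rest on the geometries optimised at B3LYP-D3(BJ)/def2-SVP; the zero of both barriers is the reactant at its lowest located minimum; electronic energy and the gas phase hold for every barrier here; which barrier is the lower is said only for gaps over 1.0 kcal/mol. At B3LYP-D3(BJ)/def2-SVP, the trifluoromethoxy member has a barrier of 27.1 kcal/mol and the 2-furyl member one of 25.9 kcal/mol: the two lie 1.2 kcal/mol apart, and the 2-furyl member has the lower barrier. At B3LYP-D3(BJ)/def2-TZVP the calculation gives 27.0 kcal/mol for the trifluoromethoxy member and 24.7 kcal/mol for the 2-furyl member; the gap is 2.3 kcal/mol, and the lower barrier is the 2-furyl member's. The change from B3LYP-D3(BJ)/def2-SVP to B3LYP-D3(BJ)/def2-TZVP moves the trifluoromethoxy member's barrier by -0.1 kcal/mol and the 2-furyl member's by -1.2 kcal/mol; the 2-furyl member's barrier less the trifluoromethoxy member's makes a gap of -1.2 kcal/mol before the change and of -2.3 kcal/mol after, a move of 1.1 kcal/mol. For the 399 pairs counted in this class, which 336 reactions make up, 1.3 kcal/mol is the median size of a barrier's move and 0.3 kcal/mol that of a gap's; eight of ten gaps move by 1.0 kcal/mol or less; 266 of the pairs have a gap that is called at B3LYP-D3(BJ)/def2-SVP: at B3LYP-D3(BJ)/def2-TZVP the order is kept in 243 of these, turned round in none and too close to call in 23; the count holds this pair too. When a further pair of the class is taken up, take the gap at B3LYP-D3(BJ)/def2-SVP as the estimate of the gap at B3LYP-D3(BJ)/def2-TZVP, usually to within 1.0 kcal/mol; the barriers themselves move at least twice as far: 1.3 kcal/mol in the median against 0.3 kcal/mol; these numbers are on the change of level alone, not on how true either level is. With 1.1 kcal/mol, the move of this pair's gap lies beyond the 1.0 kcal/mol that eight of ten keep; the order of the two holds, with the 2-furyl member the lower at B3LYP-D3(BJ)/def2-SVP as at B3LYP-D3(BJ)/def2-TZVP.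

How often such an estimate holds was counted on some computed cases of the class; for further cases it may hold less often.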